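Let us begin with what the forecaster could see, and what not. It saw the two drawn structures, `C=[C:7]=[N:6][N:5](C)[OH:3]` and `C=[C:7](/[N:6]=[N:5]/C)[OH:3]`, the list of bonds that change, and the level and medium. It saw no energy, no length and no bond order from the calculation.

What do you read off the drawings yourself? In the reactant O3 is a hydroxyl oxygen bonded to N5, and N5 also carries a methyl group. N5 is bonded to N6, and N6 is double-bonded to C7, which carries a terminal methylene group through a second double bond. In the product the hydroxyl group stands on C7. O3-N5 breaks and C7-O3 forms. In the drawings N6-N5 rises to a double bond and C7-N6 drops to a single bond. How many atoms take part? Four: C7, N6, N5 and O3 form a ring of four atoms at the transition state.

Now the forecast. The forecaster pictured the step as an attack of the hydroxyl oxygen on a strongly electrophilic central carbon, coupled with the cleavage of a weak nitrogen-oxygen bond. It reasoned that a weak bond would be traded for a strong carbon-oxygen bond and that the cumulated system would be relieved. The forecaster concluded that a great deal of energy should be released, and it inferred that the transition state would therefore be early. In such a transition state the new carbon-oxygen bond was expected to be only partly formed, and the nitrogen-oxygen bond was expected to be stretched but not yet broken. On the barrier, the forecaster thought that the four-membered ring would add some cost. It argued that the weakness of the breaking bond and the thermodynamic gain should keep that cost in check. The forecaster assumed that the methyl group on N5 would ease the loosening of the nitrogen-oxygen bond, and it assumed that the methylene end would keep the carbon receptive to oxygen.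

What does the saddle point look like? The calculation gives lengths of 1.83 Å for O3-N5 and 1.82 Å for C7-O3 at the transition state. For what comes next you need a convention: bond orders are Wiberg bond orders in the IAO basis and charges are IAO charges, at B3LYP-D3(BJ)/def2-SVP on the data set's geometries. The two bonds of the migrating oxygen show a bond order of 0.61 for O3-N5 at the transition state and a bond order of 0.50 for C7-O3. How far has each changed? O3-N5 has made 36% of its change in bond order, and C7-O3 has made 46% of its change in bond order. As a single figure, on average the two forming and breaking bonds stand at 41% of their change in bond order. The other two ring bonds show a bond order of 1.23 for N6-N5 and a bond order of 1.54 for C7-N6. Where does the charge sit? The calculation finds a charge of -0.47 e on O3 and a charge of 0.29 e on C7.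

How high is the barrier? A word on the convention: barriers are counted from the reactant as the data set optimised it on its own; unless something else is named they are given in electronic energy, in the gas phase, at B3LYP-D3/TZVP. The RGD1 data set reports no path followed from this saddle point at a DFT level; it assigned the saddle point to this reaction with a trained classifier; the energies, at B3LYP-D3/TZVP, are the set's own, and the bond orders and charges are ours, at B3LYP-D3(BJ)/def2-SVP on the set's geometries. The data set lists this step in the opposite direction: the side told here as the reactant is the one that it lists as the product, and the barrier told here is counted from the data set's own energies of the saddle point and of that side. With that said, the calculation gives a barrier in electronic energy at B3LYP-D3/TZVP in the gas phase (above the reactant as the data set optimised it on its own) that comes to 47.5 kcal/mol. For the two sides it gives a reaction energy in electronic energy at B3LYP-D3/TZVP in the gas phase (between the molecules of the two sides, each as the data set optimised it on its own) that comes to -37.6 kcal/mol. For the way back it gives an 85.1 kcal/mol reverse barrier in electronic energy at B3LYP-D3/TZVP in the gas phase (above the product as the data set optimised it on its own).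

Now take the verdicts one at a time. On the barrier: the blind forecast of 27.0 kcal/mol for the barrier in electronic energy at B3LYP-D3/TZVP in the gas phase (above the reactant as the data set optimised it on its own) was 20.5 kcal/mol too low. On the position of the transition state: the blind forecast that the transition state would be early does not hold: this is a central transition state. On the breaking bond: the blind forecast of 1.72 Å for O3-N5 at the transition state was 0.11 Å too short, which counts as a hit. On the forming bond: the forecast of 1.98 Å for C7-O3 was 0.16 Å too long.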